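How far apart do two kinds of calculation put the barrier of this step, and what should I allow for on a next step of its class?

Look at the groups on the reacting atoms in `C/[N:2]=[CH:1]/[C:5](C1OCCO1)=[N+:6]=[N-:7]>>C[n:2]1[cH:1][c:5](C2OCCO2)[n:6][n:7]1`: a methyl group sits on N2, one hydrogen sits on C1, and a dioxolane ring sits on C5. The step drawn here, read from left to right, is a ring closure of an alpha-diazoimine to a 1,2,3-triazole.

In the reactant, `C/[N:2]=[CH:1]/[C:5](=[N+:6]=[N-:7])C1OCCO1`, N2 and C1 are joined by the double bond of the imine, and a single bond links C1 to C5. C5 carries the diazo group, with a double bond to N6 and a further double bond from N6 to N7. N6 bears a formal positive charge. N7 bears a formal negative charge and stands at the end of the chain with no other group on it. The dioxolane ring is a five-membered ring of three carbons and two oxygens, attached to C5 through the carbon between its two oxygens. Its atoms carry no labels, and none of its bonds is among those that change.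

Now the changes. The atoms to be joined are N2 and N7, the two ends of the chain N2, C1, C5, N6, N7. The one new bond is N2-N7, and no bond breaks as drawn. C1-C5 gains double-bond character, while C1-N2 and C5-N6 lose double-bond character.

What is new in the product, `C[n:2]1[cH:1][c:5](C2OCCO2)[n:6][n:7]1`, is a five-membered ring closed by N2-N7, with the formal charges gone. N2 keeps the methyl group, C1 its hydrogen and C5 the dioxolane ring, while N6 and N7 bear ring bonds alone.

The geometries come from B3LYP-D3(BJ)/def2-SVP; the barriers, electronic energies in the gas phase, count from the reactant at its lowest located minimum. The barrier of this step: 12.3 kcal/mol at M06-2X/def2-TZVP; 9.2 kcal/mol at ωB97M-V/def2-TZVP; the move, -3.1 kcal/mol. Among the 65 steps of its class computed alike the median move is -2.4 kcal/mol; between -3.0 kcal/mol and -1.9 kcal/mol lie eight of ten: this step lies under the lower end of that span. In eight of ten or more of these steps the class's median, added to the barrier at M06-2X/def2-TZVP, gave the barrier at ωB97M-V/def2-TZVP to within 0.6 kcal/mol: on a next step of the class computed alike allow for that much. On this step itself 12.3 kcal/mol with the median added gives 9.9 kcal/mol, 0.7 kcal/mol from the 9.2 kcal/mol at ωB97M-V/def2-TZVP: outside that allowance; without the median added the miss is 3.1 kcal/mol; this step is one of the 65 steps counted.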